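Which groups sit on or next to the reacting atoms of `C/[N:4]=[C:6](\C1CC1)[CH-:2][N+:5]#[C:1]c1ccc(Br)cc1>>C[n:4]1[c:6](C2CC2)[cH:2][n:5][c:1]1-c1ccc(Br)cc1`? As drawn, from left to right, this step is a ring closure of a C-imidoyl nitrile ylide to an imidazole.

The open chain of `C/[N:4]=[C:6](/[CH-:2][N+:5]#[C:1]c1ccc(Br)cc1)C1CC1` has five atoms, with N4 at one end and C1 at the other. N4 carries a methyl group and stands in a double bond to C6. C6 carries a cyclopropyl group and is bonded to C2, a carbon with one hydrogen and a formal negative charge. C2 is bonded to N5, which has a formal positive charge and stands in a triple bond to C1. C1 carries a para-bromophenyl group.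

Which bonds change between these atoms? One bond forms: C1-N4, which joins the two ends of the chain and closes the ring. None breaks. Three drawn bonds change their order. C6-N4 drops to a single bond. C2-C6 rises to a double bond. C1-N5 drops from a triple bond to a double bond.

What is new in the product? `C[n:4]1[c:6](C2CC2)[cH:2][n:5][c:1]1-c1ccc(Br)cc1` is a neutral five-membered ring, and the formal charges of the chain are gone. N4 now bears its methyl group and two ring bonds, one of them to C1. C1 bears the para-bromophenyl group between the two ring nitrogens, and N5 bears no group at all.

Counted from the reactant at its lowest located minimum: electronic energies, gas phase, geometries from B3LYP-D3(BJ)/def2-SVP throughout. This step's barrier is 1.6 kcal/mol at B3LYP-D3(BJ)/def2-SVP and 1.9 kcal/mol at B3LYP-D3(BJ)/def2-TZVP: it moves by +0.3 kcal/mol. The median move among 77 steps of its class computed alike is +0.3 kcal/mol; eight of ten moves range from -0.1 kcal/mol to +0.8 kcal/mol: this step lies inside that span. Little comes from the class's median move, +0.3 kcal/mol, so look to the allowance; what carries over to a next step computed alike is the barrier at B3LYP-D3(BJ)/def2-SVP plus the class's median, with an allowance of 0.5 kcal/mol, as an estimate of the barrier at B3LYP-D3(BJ)/def2-TZVP: in the class itself that held for eight of ten or more of the steps. Before anything is added, this step's two barriers stand 0.3 kcal/mol apart; the sum comes to 1.9 kcal/mol with the median, 0.0 kcal/mol away: within the allowance. This step does not belong to the 77 steps counted.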